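`C=[C:2](/[N:9]=[CH:1]\C)[N:5](C)O`

The bonds change within a ring of four reacting atoms at the saddle point: N5, C2, N9 and C1. In the reactant `C=[C:2](/[N:9]=[CH:1]\C)[N:5](C)O`, C2 carries a terminal methylene group, the imine nitrogen N9 and the amine nitrogen N5, which bears a methyl and a hydroxyl group. N9 is doubly bonded to C1, and C1 carries a methyl group and a hydrogen. N5 and C1 are thus separated by C2 and N9, and a bond between them closes a small ring.

In the product `[CH2-][C:2]1=[N:9][C@@H:1](C)[N@+:5]1(C)O`, N5-C1 forms. N5 then has four substituents and a formal positive charge, while the exocyclic methylene carbon is drawn with a formal negative charge. C1-N9 drops to a single bond. C2-N9 rises to a double bond, and the bond from C2 to the methylene carbon drops to a single bond. C1 becomes a stereocentre, as does N5.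

A neutral chain is turned into a ring with separated formal charges. How high is the barrier, and how does the product end of the path compare with the reactant end? How much does each number move when the level is changed on the same optimised structures?

For what comes next, energies are given in electronic energy at B3LYP-D3(BJ)/def2-SVP in the gas phase, unless something else is named, and a barrier is counted from the minimum at the reactant end of the path. The ring closure has a barrier in electronic energy above the minimum at the reactant end of the path at B3LYP-D3(BJ)/def2-SVP in the gas phase that comes to 44.8 kcal/mol. The product minimum is reached with a reaction energy of 34.2 kcal/mol in electronic energy between the minima at the two ends of the path at B3LYP-D3(BJ)/def2-SVP in the gas phase.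

The next level keeps the basis set and leaves out the dispersion correction. Single points on the stored structures yield a barrier in electronic energy above the minimum at the reactant end of the path at B3LYP/def2-SVP//B3LYP-D3(BJ)/def2-SVP in the gas phase that comes to 45.6 kcal/mol. Computed in this way, going from B3LYP-D3(BJ)/def2-SVP to B3LYP/def2-SVP//B3LYP-D3(BJ)/def2-SVP, in electronic energy in the gas phase, moves the barrier, counted from the minimum at the reactant end of the path, by 0.7 kcal/mol, which counts as about the same. Between the two minima this level has a reaction energy of 35.1 kcal/mol in electronic energy between the minima at the two ends of the path at B3LYP/def2-SVP//B3LYP-D3(BJ)/def2-SVP in the gas phase.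

The remaining level differs in both respects. Here the step has a barrier in electronic energy above the minimum at the reactant end of the path at ωB97M-V/def2-TZVP//B3LYP-D3(BJ)/def2-SVP in the gas phase that comes to 44.3 kcal/mol, beside a reaction energy of 31.7 kcal/mol in electronic energy between the minima at the two ends of the path at ωB97M-V/def2-TZVP//B3LYP-D3(BJ)/def2-SVP in the gas phase. As for the barrier, going from B3LYP-D3(BJ)/def2-SVP to ωB97M-V/def2-TZVP//B3LYP-D3(BJ)/def2-SVP, in electronic energy in the gas phase, moves the barrier, counted from the minimum at the reactant end of the path, by 0.5 kcal/mol, which counts as about the same.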